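Student: How does the oxygen-bound cyano group of this molecule turn into an isocyanate, and how high is the barrier on the way?

Tutor: Start with the ring of six atoms in which the bonds change at the saddle point, and take its members from the reaction as drawn: `FC(F)[C@@H:1]([CH:6]=[CH2:7])[O:9][C:3]#[N:5]>>FC(F)/[CH:1]=[CH:6]/[CH2:7][N:5]=[C:3]=[O:9]`. Walk round that ring: C1, C6, C7, N5, C3, O9, and back to C1.

Now look at the left side. C1 has four different neighbours: a hydrogen, the difluoromethyl group, the vinyl carbon C6 and the oxygen O9. C6 carries a double bond to the terminal methylene carbon C7. O9 is bound to C3, and C3 carries a triple bond to N5, which makes up the cyano group. The nitrogen end of the cyano group and the methylene end of the vinyl group share no bond in the reactant, and the product on the right has one.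

Next, do the bookkeeping atom by atom. N5-C7 forms, and O9-C1 breaks. O9 loses its bond to C1, and C3-O9 rises to a double bond. C1 loses its oxygen, and C1-C6 rises to a double bond. C7 gains the nitrogen, and C6-C7 drops to a single bond. N5 gains C7, and N5-C3, a triple bond in the reactant, is a double bond in the product. That makes one bond formed, one broken and four changing order.

No atom leaves the molecule, so the product is an isomer of the reactant. The three-carbon unit is attached through C1 in the reactant and through C7 in the product. The stereocentre at C1 is gone, and the new double bond is drawn trans, with the difluoromethyl group and C7 on opposite sides.

So how high is the pass through that ring?

No structure was relaxed in a solvent: each number there rests on single points at the gas-phase geometries and is set against the gas phase; energies are electronic, at B3LYP-D3(BJ)/def2-SVP, the barrier counted from the minimum at the reactant end of the path; 0.5 kcal/mol or less counts as about the same. For this step the calculation finds a barrier of 14.4 kcal/mol in the gas phase. In acetonitrile the conductor-like model lowers the barrier by 0.4 kcal/mol and SMD lowers it by 1.2 kcal/mol: the first counts as about the same as in the gas phase. In toluene the conductor-like model lowers the barrier by 0.2 kcal/mol and SMD lowers it by 0.9 kcal/mol: the first counts as about the same as in the gas phase. Between the two solvents in the conductor-like model the barrier differs by 0.2 kcal/mol, which counts as about the same. The charges are IAO charges. The labelled atoms are C1, the carbon bearing the difluoromethyl group, the vinyl carbons C6 and C7, the oxygen O9, and the cyano carbon C3 and nitrogen N5: at them N5-C7 forms, O9-C1 breaks, C3-O9 and C1-C6 each rise to a double bond, C6-C7 drops to a single bond, and N5-C3 goes from triple to double. The labelled atoms bear about as much charge, whatever its sign, at the transition state as at the reactant end of the path. Take 100 steps computed alike whose labelled atoms bear about as much charge, signs aside, at the transition state: acetonitrile in the conductor-like model lowers the barrier in 51 of them, leaves it about the same in 33 and raises it in 16; this step is among the 33 with about the same barrier; in SMD acetonitrile lowers this step's barrier.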